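What sits on the reacting atoms of `c1ccc([CH:8]=[N+:6]=[N-:3])cc1.C[C:4]#[C:1]C=O>>C[C:4]1=[C:1](C=O)[N:3]=[N:6][C@@H:8]1c1ccccc1`? On the left stand two molecules. The diazo compound `[N-:3]=[N+:6]=[CH:8]c1ccccc1` has a chain of three reacting atoms: C8, N6 and N3. C8 carries one hydrogen and a phenyl group. N6, in the middle of the chain, bears the formal positive charge. N3, at the end of the chain, bears the formal negative charge and carries no further group. The alkyne `C[C:4]#[C:1]C=O` offers C4 and C1, joined by a triple bond. C4 carries a methyl group. C1 carries a formyl group, which places a carbon-oxygen double bond one atom away from a reacting atom. Neither alkyne carbon carries a hydrogen.

What kind of step is this?

As drawn, from left to right, this step is a 1,3-dipolar cycloaddition of a diazo compound to an alkyne.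

Which new bonds join the two molecules? Two bonds form. C8-C4 forms between the carbon with the phenyl group and the carbon with the methyl group. N3-C1 forms between the end nitrogen and the carbon with the formyl group. These two bonds close the ring of the product `C[C:4]1=[C:1](C=O)[N:3]=[N:6][C@@H:8]1c1ccccc1`, which runs from C4 through C1, N3, N6 and C8 and back to C4. As drawn, no bond breaks apart in this step.

What becomes of the bonds already present between the reacting atoms? C8-N6, drawn double in the diazo compound, drops to a single bond. C4-C1, drawn triple in the alkyne, drops to a double bond within the product ring. N3-N6 is drawn double on both sides of the arrow. The formal charges on N6 and N3 are gone from the drawing of the product, where every atom is neutral.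

What does each reacting atom carry in the product? C8 has four single bonds: to C4, to N6, to its hydrogen and to the phenyl group. It is the one ring atom drawn with four single bonds. C4 still holds the methyl group, and C1 still holds the formyl group. N3 and N6 carry no group at all.

What shape do the reacting atoms take at the saddle point? There C8, C4, C1, N3 and N6 form a ring of five atoms.

How far along the path from the two molecules to the product does that saddle point lie?

A bond's progress is the share made of its change in Wiberg bond order from end to end of the path; the energies, electronic, in the gas phase, at B3LYP-D3(BJ)/def2-SVP, count from the complex of the two partners. This step's barrier is 18.3 kcal/mol and its reaction energy -39.4 kcal/mol. The saddle point in numbers: C8-C4 2.11 Å (bond order 0.37) and N3-C1 2.43 Å (bond order 0.20). 28%: so far, on the mean, the two forming bonds have come at the saddle point; over 277 steps of the class, computed alike, the median is 26%, and the middle eight tenths run from 23% to 29%: this step lies at the upper edge of that span, within a point of its end. These steps split at their median reaction energy, -44.4 kcal/mol: the more downhill half has its saddle points at a median of 25%, the other half at 28%: in this class the bonds have come less far at the saddle points of the more downhill steps; this step is of the less downhill half. Three classes computed alike, in the order of their median reaction energies, each with that median and with the median of how far the bonds have come at its saddle points: this step's own class, 277 steps: -44.4 kcal/mol, 26%; 66 steps of the kind a 1,3-dipolar cycloaddition of a nitrile sulfide to a carbonyl group: -23.5 kcal/mol, 32%; 354 steps of the kind a four-electron ring opening of a 1-azetine: -6.3 kcal/mol, 47%. A next step of this step's class has 3 points to allow for around the class's median: eight of ten or more of its steps keep within that; less far the more downhill that next step is. With the geometries unchanged, a better level, ωB97M-V/def2-TZVP, gives this step a reaction energy of -46.6 kcal/mol. At ωB97M-V/def2-TZVP the median reaction energy for this step's class would be about -49 kcal/mol in place of -44.4 kcal/mol. At ωB97M-V/def2-TZVP the median reaction energy for the 1,3-dipolar cycloaddition of a nitrile sulfide to a carbonyl group would be about -36 kcal/mol in place of -23.5 kcal/mol.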